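Which groups sit on or beside the reacting atoms? The methoxy member is drawn as `CO[C:7]([CH:8]=[CH2:9])=[CH2:5].C/[CH:3]=[CH:2]/C=O>>CO[C:7]1=[CH:8][CH2:9][C@@H:3](C)[C@H:2](C=O)[CH2:5]1`. The diene carries a methoxy group on C7, and its two ends are the methylene carbons C5 and C9. The dienophile has a formyl group on C2 and a methyl group on C3. The trifluoromethyl member starts from the diene `[CH2:9]=[CH:8][C:7](=[CH2:5])C(F)(F)F` and the same dienophile, with a trifluoromethyl group on C7 in place of the methoxy group.

What does that one change touch? The varied group stands on C7, next to C5, and C7 forms neither of the new bonds. Two bonds form, C9-C3 and C5-C2, and a ring of six atoms closes.

From the structures, what should the swap do? The forecaster reasoned that the aldehyde on the dienophile would leave the barrier to the donor strength of the diene. It thought the oxygen on C7 would donate its lone pair and raise the diene's filled orbital. The trifluoromethyl group should withdraw density and deactivate the diene, and the gap to the aldehyde's empty orbital should widen. The forecaster expected the methoxy member to have the clearly lower barrier, and it guessed a figure for the gap between the two.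

The setting, unless another is named: electronic energy, ωB97M-V/def2-TZVP//B3LYP-D3(BJ)/def2-SVP, the gas phase, with a barrier measured from the separated molecules. The blind forecast that the methoxy member would have the lower barrier does not hold: the barrier in electronic energy above the separated molecules at ωB97M-V/def2-TZVP//B3LYP-D3(BJ)/def2-SVP in the gas phase for the trifluoromethyl member, 17.8 kcal/mol, is lower than that for the methoxy member, 21.7 kcal/mol. As to the size of the gap, the blind forecast of 4.0 kcal/mol for the gap by which the methoxy member would lie below the other, both barriers taken in electronic energy above the separated molecules at ωB97M-V/def2-TZVP//B3LYP-D3(BJ)/def2-SVP in the gas phase, came out 7.9 kcal/mol too large. In the calculation, with trifluoromethyl in place of methoxy on C7, the barrier in electronic energy above the separated molecules at ωB97M-V/def2-TZVP//B3LYP-D3(BJ)/def2-SVP in the gas phase of the trifluoromethyl member lies 3.9 kcal/mol below that of the methoxy member. Beside these stands a second pair of barriers: the barrier in electronic energy above the separated molecules at B3LYP-D3(BJ)/def2-SVP in the gas phase for the methoxy member, 14.4 kcal/mol, is higher than that for the trifluoromethyl member, 10.7 kcal/mol.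

What happens at each transition state? The bond orders are of Wiberg's kind, in the IAO basis and the charges are IAO charges, at B3LYP-D3(BJ)/def2-SVP. The new bond at C5 stands next to the varied group. The two members are about the same in the share of its change in bond order that C5-C2 has made, the charge on C9, the charge on C3 and the charge on C2, all at the transition state. The other new bond joins C9, which lies beyond C8 as seen from C7. The share of its change in bond order that C9-C3 has made at the transition state of the trifluoromethyl member, 43%, is smaller than that at the transition state of the methoxy member, 50%. Member by member, at the transition state of the methoxy member, C5-C2 is less advanced than C9-C3, and at the transition state of the trifluoromethyl member, C9-C3 is further along than C5-C2. The transition state is early in both members.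

Where does the step end? With the ring made, the reaction energy in electronic energy between the separate, relaxed molecules of the two sides at ωB97M-V/def2-TZVP//B3LYP-D3(BJ)/def2-SVP in the gas phase for the methoxy member, -42.4 kcal/mol, is higher than that for the trifluoromethyl member, -46.0 kcal/mol.

One charge remains, the one on C5, the diene end beside the varied group. The charge on C5 at the transition state of the trifluoromethyl member, -0.25 e, is more positive than that at the transition state of the methoxy member, -0.33 e. Does the barrier go along with the charge on C5 here?

In this pair the lower barrier in electronic energy above the separated molecules at ωB97M-V/def2-TZVP//B3LYP-D3(BJ)/def2-SVP in the gas phase goes with the less negative charge on C5 at the transition state.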